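`COc1ccc([C:2]2=[CH:9][C:6](=O)[C@H:8]2C)cc1>>COc1ccc(/[C:2]([CH:9]=[C:6]=O)=[CH:8]/C)cc1`

`C[C@@H:8]1[C:6](=O)[CH:9]=[C:2]1c1c(F)c(F)c(F)c(F)c1F>>C/[CH:8]=[C:2](/c1c(F)c(F)c(F)c(F)c1F)[CH:9]=[C:6]=O`

The two reactions shown share their class: either one, taken from left to right as drawn, is an electrocyclic ring opening of a cyclobutenone to a vinylketene.

In the 4-methoxyphenyl member and the pentafluorophenyl member alike, the left-hand side is a ring of four carbon atoms that carries a ketone oxygen, a methyl group and an aryl group, and the right-hand side is an open chain of the same four carbon atoms that ends in a ketene. On the left-hand side, C2 bears the aryl group and is double-bonded to C9. C9 is singly bonded to the carbonyl carbon C6, C6 is singly bonded to C8, and C8, which bears the methyl group, is singly bonded to C2. C6-C8 breaks, and on the right-hand side C6 and C8 share no bond. C2-C8 rises to a double bond, and C8 becomes an alkene carbon. C6-C9 rises to a double bond, and C9, C6 and the oxygen form the ketene unit. C9-C2 drops to a single bond.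

The one group changed from member to member is the aryl group: a phenyl ring with a methoxy group opposite the point of attachment in the 4-methoxyphenyl member, and a phenyl ring with fluorine on all five remaining positions in the pentafluorophenyl member. On both sides of each reaction, this group stands directly on C2, an atom whose bonds change. The methoxy group and the fluorine atoms stand further off, on the aryl ring.

Structures are not part of the comparison: reactants and products are those optimised at B3LYP-D3(BJ)/def2-SVP for both levels; which member has the lower, that is the more negative, reaction energy is said only for differences above 1.0 kcal/mol; one definition serves both members: right-hand side less left-hand side, taken between the reactant and the product, each at its lowest located minimum; the four reaction energies are electronic energies, computed for the gas phase.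

The 4-methoxyphenyl member's reaction energy at B3LYP-D3(BJ)/def2-SVP amounts to 2.6 kcal/mol, the pentafluorophenyl member's to 0.5 kcal/mol: the pentafluorophenyl member is lower in reaction energy by 2.1 kcal/mol.

At B3LYP-D3(BJ)/def2-TZVP the 4-methoxyphenyl member shows a reaction energy of 0.7 kcal/mol, the pentafluorophenyl member one of -2.3 kcal/mol, so that the pentafluorophenyl member lies 3.0 kcal/mol lower.

The difference, the pentafluorophenyl member's reaction energy less the 4-methoxyphenyl member's, is itself a reaction energy: that of a formal exchange, the pentafluorophenyl member's reaction run forwards and the 4-methoxyphenyl member's run backwards.

As the level changes, the 4-methoxyphenyl member's reaction energy shifts by -1.9 kcal/mol, the pentafluorophenyl member's by -2.8 kcal/mol; the difference was -2.1 kcal/mol and becomes -3.0 kcal/mol: a change of 0.9 kcal/mol.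

For 350 pairs from 307 reactions of the class, one reaction energy shifts by 1.9 kcal/mol and a pair's difference by 0.7 kcal/mol (median sizes); in eight pairs out of ten the difference changes by 1.4 kcal/mol at most; 259 pairs can be ranked at B3LYP-D3(BJ)/def2-SVP, and at B3LYP-D3(BJ)/def2-TZVP the ranking is unchanged in 220, reversed in none and lost, as too close, in 39; that count includes this pair.

For a pair of the class that was not counted, the difference at B3LYP-D3(BJ)/def2-SVP serves as the estimate at B3LYP-D3(BJ)/def2-TZVP, to within 1.4 kcal/mol eight times out of ten; of the 259 ranked pairs the ranking survives in 220; the 0.7 kcal/mol of a difference compares with 1.9 kcal/mol for a reaction energy on its own: at least double; the counts compare one setting with the other and give no verdict on either level.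

The rule, applied to this pair, misses by 0.9 kcal/mol, within the 1.4 kcal/mol allowed; the pentafluorophenyl member stays the lower member, at B3LYP-D3(BJ)/def2-SVP and at B3LYP-D3(BJ)/def2-TZVP.

How often such an estimate holds was counted on some computed cases of the class; for further cases it may hold less often.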